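Every bond stays in place on both sides of this step, and I have one drawing for start and end: `c1ccc(OC)c([CH2:1][n:3]2c3ccc(cc3[n:7][c:4]2-[c:9]2[cH:2]ccc[c:8]2[O:6]C)OC)c1`. I read it slowly. The core is a benzimidazole, a benzene ring fused to an imidazole ring holding N3 and N7, with a methoxy group on the benzene part. C4 sits between N3 and N7. Through C9-C4 it carries a benzene ring, and that ring is what moves. The step is a turn about the bond that joins two aromatic rings, through the plane. I look at the neighbours of the bond. Next to the axis, N3 bears a methylene carbon, N7 is bare, C8 bears a methoxy group and C2 bears a hydrogen. N3 also leads on to a benzene ring with its own methoxy group, and I keep that arm in view. The source of the energies and geometries is a neural network potential, OrbMol v2. Now I ask what the drawing leaves open. How far is the ring turned at each stage? Which atoms meet as it passes the core? What does the passage cost, and does it end at the same energy? I start with the pairing of atoms. In the flat form C8 lines up with N7, and C2 with N3. I take every number from that model. The potential mimics ωB97M-V in def2-TZVPD. Next comes the turn itself. The twist of one ring against the other goes from about 50° in the starting form to 3° at the top of the barrier and to about 70° in the final form. The dihedral angle C8-C9-C4-N3 measures 177° at the top of the barrier. I check the contacts at the crest. At the top of the barrier, where C8 meets N7, O6···N7 is down to 2.60 Å. Where C2 passes N3, H2···H1 closes to 1.84 Å at the top of the barrier. I turn to the geometry around the axis. The angle C9-C4-N3 is 124° in the starting form, 126° at the top of the barrier and 121° in the final form. C9-C4 is 1.48 Å at all three points. Now the energies. Barriers count from the first minimum, as gas-phase electronic energy. The turn costs a 12.1 kcal/mol barrier. The path began from a single initial conformer. The second minimum sits 3.2 kcal/mol above the first. The final form goes back over a return barrier of 8.9 kcal/mol. I note one limit on this walk. The passage with C8 facing N3 was not computed.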